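Could you walk me through what happens when this nitrile sulfide meets the aldehyde?

Gladly, and we will take it slowly, atom by atom. Start at the reactant end of the path, with the reaction as drawn: `C[C:4]#[N+:5][S-:9].FC(F)(F)Oc1cccc([CH:1]=[O:7])c1>>C[C:4]1=[N:5][S:9][C@H:1](c2cccc(OC(F)(F)F)c2)[O:7]1`. The step drawn here, read from left to right, is a 1,3-dipolar cycloaddition of a nitrile sulfide to a carbonyl group.

Take the left side of the arrow. In the nitrile sulfide, a methyl group is attached to C4, C4 is triply bonded to N5, and N5 is bonded to S9. The drawing puts a formal plus on N5 and a formal minus on S9. In the aldehyde, C1 is doubly bonded to O7 and bears one hydrogen. C1 is also attached to a benzene ring, and that ring carries a trifluoromethoxy group in the meta position.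

Now read the right side. The product has a five-membered ring. Its atoms, in order round the ring, are C4, N5, S9, C1 and O7. Two bonds form, C4-O7 and S9-C1. N5 stands between C4 and S9 on both sides of the arrow, so the chain of three atoms C4, N5 and S9 adds across the carbon-oxygen double bond. C4 and N5 are joined by a triple bond on the left and by a double bond on the right, and O7-C1 drops to a single bond. The methyl group stays on C4 and the benzene ring stays on C1. No bond of that ring or of the trifluoromethoxy group changes as drawn.

For the climb itself, barriers are counted from the complex of the two partners; unless something else is named they are given in electronic energy, in the gas phase, at B3LYP-D3(BJ)/def2-SVP. Likewise, charges are IAO charges and bond orders are Wiberg bond orders in the IAO basis.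

Look now at C4-O7 and S9-C1: at 26% of the stretch of the path in which the bonds change the electronic energy at B3LYP-D3(BJ)/def2-SVP in the gas phase is 8.2 kcal/mol above the complex of the two partners, with C4-O7 at 2.21 Å (bond order 0.12), S9-C1 at 2.70 Å (0.20).

Where does the transition state lie? The transition state lies at 47% of the stretch of the path in which the bonds change.

How far has the making of the new bonds come there? The two forming bonds have made 36% of their change in bond order at the transition state, on average: by that measure (under 40% early, over 60% late) it is early; where it lies on the way, in per cent of the stretch, is another measure.

How high is it? The calculation gives a barrier in electronic energy above the complex of the two partners at B3LYP-D3(BJ)/def2-SVP in the gas phase that comes to 11.6 kcal/mol, and beside it stands a barrier in electronic energy above the complex of the two partners at ωB97M-V/def2-TZVP//B3LYP-D3(BJ)/def2-SVP in the gas phase that comes to 12.3 kcal/mol.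

The path has a single stage.

Look once more at C4-O7 and S9-C1: at 77% of the stretch of the path in which the bonds change the electronic energy at B3LYP-D3(BJ)/def2-SVP in the gas phase is 1.6 kcal/mol below the complex of the two partners, with C4-O7 at 1.51 Å (bond order 0.84), S9-C1 at 2.33 Å (0.67). The point at 77% of that stretch is not the path's end: its energy stands 16.5 kcal/mol above the minimum at the product end of the path. The step carries a reaction energy of -18.1 kcal/mol in electronic energy between the minima at the two ends of the path at B3LYP-D3(BJ)/def2-SVP in the gas phase. With the geometries unchanged, a better level, ωB97M-V/def2-TZVP, gives this step a reaction energy of -28.3 kcal/mol.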